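`O=S(=O)(/C=C/c1cccnc1)c1ccc[c:4]([Br:2])c1.[Cu:3]<-1([N:1]2C(=O)CCC2)<-[n]2c(cccc2)-c2cccc[n]12`

Bipyridine and the pyrrolidinone ring stay on the metal Cu3 on both sides of this step, and the sulfonyl group keeps its vinyl pyridine tail throughout. The step, which takes an aryl bromide and a copper amide complex to a single product, reads `O=S(=O)(/C=C/c1cccnc1)c1ccc[c:4]([Br:2])c1.[Cu:3]<-1([N:1]2C(=O)CCC2)<-[n]2c(cccc2)-c2cccc[n]12>>[Cu:3]<-1([Br:2])(<-[n]2c(cccc2)-c2[n]1cccc2)([c:4]1cccc(c1)S(/C=C/c1cccnc1)(=O)=O)[N:1]1CCCC1=O`. The step is an oxidative addition of an aryl halide to a neutral copper complex. The two drawn molecules form one complex at the start. At the start Cu3 holds bipyridine and a deprotonated pyrrolidinone, the ring being held through its nitrogen N1. In the drawing an arrow marks a bond for which the ligand gives both electrons. Behind both energies and geometries stands the neural network potential OrbMol v2. The complex was taken as a singlet throughout. The aryl ring carries Br2 on C4, with the sulfonyl group meta to that carbon, and the sulfur also bears a vinyl group ending in a pyridine ring. The aryl halide is not yet bound to Cu3 at the start, and its approach is part of the climb. By the drawing, Cu3-C4 and Cu3-Br2 form, and C4-Br2 breaks.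

The forecaster had the structures, the type of step, the method and a remark on the start, but no number. The forecaster read Cu3 as an electron-rich centre, with the anionic N1 donating strongly and the chelating bipyridine adding density while accepting some back-donation, yet it judged reaching copper(III) costly, the d-shell being tightly held. It charged the step for bending the geometry at Cu3, for lost stacking contacts and for stretching the strong C4-Br2 bond, and it counted bromide as a poorer leaving partner than iodide. It credited the sulfonyl group meta to C4 with some help, by withdrawing electrons and lowering the ring's acceptor orbital, and it dismissed the vinyl pyridine tail as too remote to matter. With nothing around the complex to stabilise the charge separation at the saddle, it placed the barrier high. It saw the product as a crowded species with a strong Cu3-C4 bond, and it held such species to lie uphill of their start. It pictured a fairly late saddle, with Cu3 reaching C4 and Br2 together, the new metal-carbon bond almost formed and the old carbon-bromine bond well stretched.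

The energies come first, and the geometry follows them. OrbMol v2 approximates ωB97M-V/def2-TZVPD; a small network taught at that level on similar steps corrected the electronic energies. Zero-point energy is left out of the electronic energies. The zero is the first minimum, with gas-phase electronic energy. The climb amounts to a 27.8 kcal/mol barrier. The start is one located arrangement of the partners, in one conformer, which need not be the lowest. The guess for the barrier, 29.0 kcal/mol, proved 1.2 kcal/mol too high. The end lies 23.2 kcal/mol above the start. The guess of 9.0 kcal/mol for the end minus the start lay 14.2 kcal/mol too low. The profile also carries a barrier of 4.6 kcal/mol for the way back.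

Geometry gives the second half of the account. C4-Br2 passes from 1.89 Å through 2.28 Å at the saddle point to 2.99 Å. The guess for C4-Br2 in the transition state, 2.13 Å, came out 0.15 Å too short. Cu3-C4 passes from 2.01 Å in the transition state to 1.90 Å in the second minimum. On Cu3-C4 in the transition structure the forecaster said 1.98 Å, which is 0.03 Å too short. Cu3-Br2 goes from 2.34 Å at the saddle point to 2.31 Å in the second minimum. The remaining contact at the metal completes the set of distances. Cu3-N1 is 1.97 Å in the transition structure and 1.90 Å in the second minimum. The angles at the metal tell the rest. At the transition state the angle C4-Cu3-Br2 is 63°, in the second minimum 90°. The angle N1-Cu3-C4 goes from 99° at the saddle point to 82° in the second minimum. The other steps of the cycle were left out. At the end of this step one nitrogen of the chelating ligand is held only loosely by copper.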